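In `CC[C@:4]1(C(=O)N(C)C)[CH2:8][C:2](=O)[O:7]1>>CC[C:4](C(=O)N(C)C)=[O:7].O=[C:2]=[CH2:8]`, two bonds have to break, C8-C4 and O7-C2, while C8-C2 rises to a double bond and C4-O7 rises to a double bond. The reactant `CC[C@:4]1(C(=O)N(C)C)[CH2:8][C:2](=O)[O:7]1` is drawn as a four-membered ring. C4 carries an ethyl group and a dimethylamide group, and it ends up as the carbonyl carbon of `CCC(=O)C(=O)N(C)C`, while C2 and C8 leave as `C=C=O`. As drawn, from left to right, this step is a [2+2] cycloreversion of a beta-lactone to a ketene and a carbonyl compound. How high is the saddle point between these structures? What number stands for the barrier, and how far does that number move when the kind of energy changes, or when the level of theory changes on fixed geometries?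

A barrier needs a convention: barriers are counted from the reactant at its lowest located minimum; unless something else is named they are given in electronic energy, in the gas phase, at ωB97M-V/def2-TZVP//B3LYP-D3(BJ)/def2-SVP. The climb to the saddle point comes out as a 59.6 kcal/mol barrier in electronic energy above the reactant at its lowest located minimum at ωB97M-V/def2-TZVP//B3LYP-D3(BJ)/def2-SVP in the gas phase. The next term concerns vibration. Zero-point energy is the vibrational energy that a molecule retains even in its lowest vibrational state. With this term the step has a 56.6 kcal/mol barrier in electronic energy with zero-point energy above the reactant at its lowest located minimum at ωB97M-V/def2-TZVP//B3LYP-D3(BJ)/def2-SVP in the gas phase. Seen from the geometry's own level, going from electronic energy to electronic energy with zero-point energy at B3LYP-D3(BJ)/def2-SVP in the gas phase lowers the barrier, counted from the reactant at its lowest located minimum, by 3.0 kcal/mol. Enthalpy is the next kind of energy, and there the step has a 57.2 kcal/mol barrier in enthalpy above the reactant at its lowest located minimum at ωB97M-V/def2-TZVP//B3LYP-D3(BJ)/def2-SVP in the gas phase. Free energy comes next, with every mode treated as harmonic: the step shows a 55.3 kcal/mol barrier in free energy (harmonic, 1 atm) above the reactant at its lowest located minimum at ωB97M-V/def2-TZVP//B3LYP-D3(BJ)/def2-SVP in the gas phase. The same free energy with the low modes handled another way gives a 55.8 kcal/mol barrier in free energy (low modes after Grimme, 1 atm) above the reactant at its lowest located minimum at ωB97M-V/def2-TZVP//B3LYP-D3(BJ)/def2-SVP in the gas phase. The standard state is the remaining variable on this scale. Switched for the harmonic treatment, it gives a 55.3 kcal/mol barrier in free energy (harmonic, 1 M) above the reactant at its lowest located minimum at ωB97M-V/def2-TZVP//B3LYP-D3(BJ)/def2-SVP in the gas phase. Switched for the treatment of the low modes, it gives a 55.8 kcal/mol barrier in free energy (low modes after Grimme, 1 M) above the reactant at its lowest located minimum at ωB97M-V/def2-TZVP//B3LYP-D3(BJ)/def2-SVP in the gas phase.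

Now the geometries stay fixed while the energy evaluation varies. What does each level give for this one saddle point? Keeping the structures of the saddle point and of the minima on both sides as B3LYP-D3(BJ)/def2-SVP gave them, the barrier in electronic energy above the reactant at its lowest located minimum in the gas phase is 54.0 kcal/mol at B3LYP-D3(BJ)/def2-SVP, 53.5 kcal/mol at B3LYP/6-31G(d), 59.5 kcal/mol at M06-2X/6-311+G(d,p), 61.3 kcal/mol at ωB97X-D/6-311+G(d,p) and 59.6 kcal/mol at ωB97M-V/def2-TZVP. Starting from the geometry's own level, going from B3LYP-D3(BJ)/def2-SVP to B3LYP/6-31G(d)//B3LYP-D3(BJ)/def2-SVP, in electronic energy in the gas phase, moves the barrier, counted from the reactant at its lowest located minimum, by 0.5 kcal/mol, which counts as about the same. Two further comparisons start there as well: going from B3LYP-D3(BJ)/def2-SVP to M06-2X/6-311+G(d,p)//B3LYP-D3(BJ)/def2-SVP, in electronic energy in the gas phase, raises the barrier, counted from the reactant at its lowest located minimum, by 5.5 kcal/mol, and going from B3LYP-D3(BJ)/def2-SVP to ωB97X-D/6-311+G(d,p)//B3LYP-D3(BJ)/def2-SVP, in electronic energy in the gas phase, raises the barrier, counted from the reactant at its lowest located minimum, by 7.3 kcal/mol.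

Where does the step lead? The step shows a reaction energy in electronic energy between the minima at the two ends of the path at B3LYP-D3(BJ)/def2-SVP in the gas phase that comes to 25.4 kcal/mol. It also has a reaction energy in electronic energy between the minima at the two ends of the path at ωB97M-V/def2-TZVP//B3LYP-D3(BJ)/def2-SVP in the gas phase that comes to 27.2 kcal/mol.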